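In `Clc1cccc([N:3]=[N+:8]=[N-:5])c1.N#C[C:1](C#N)=[CH2:7]>>N#C[C:1]1(C#N)[N:5]=[N:8][N:3](c2cccc(Cl)c2)[CH2:7]1`, two cyano groups sit on C1 of the alkene, and its other end, C7, is a methylene carbon carrying two hydrogens. On the azide, N3 carries the aromatic ring, and that ring has a chlorine in the meta position to N3. N8, the middle nitrogen, has a formal plus charge, and N5, the terminal nitrogen, has a formal minus charge and no substituent. One molecule is an aryl azide, a chain of three nitrogens on a chlorinated benzene ring. The other is ethene with both cyano groups on one carbon. The nitrogen chain spans the two alkene carbons, and two new bonds form in the same step: N3-C7, joining the nitrogen that bears the aromatic ring to the methylene carbon, and N5-C1, joining the terminal nitrogen to the carbon with the cyano groups. C7-C1, the alkene double bond, drops to a single bond, as does N3-N8, and no bond breaks outright as drawn. The product holds a new ring of five atoms, three nitrogens and two carbons. In that ring N8 stands between N3 and N5, bonded to neither carbon. C1 now bears N5, and C7 now bears N3.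

A card (the numbers of one class's reactions, counted together) of this reaction's class rests on 35 reactions that we have computed ourselves; each is, as drawn, a 1,3-dipolar cycloaddition of an azide to an alkene; they all pair an azide with 1,1-dicyanoethene or a 1,1-disubstituted alkene; of each the card counts the path that bonds the substituted carbon of the alkene to the terminal nitrogen of the azide. Energies are electronic energies at ωB97M-V/def2-TZVP//B3LYP-D3(BJ)/def2-SVP in the gas phase; a barrier counts from the separated molecules. From 15.1 kcal/mol to 22.0 kcal/mol run the middle eight tenths of the card's barriers; the median of all is 17.1 kcal/mol. With each member left out in turn, the median of the others misses its barrier by 2.6 kcal/mol on the mean and comes within two kcal/mol for 51% of them. For this reaction the estimate, the median of the other members, is 17.1 kcal/mol. For this reaction the calculation gives a barrier of 16.0 kcal/mol. This reaction's barrier falls inside the span of eight of ten of the card's barriers. Estimate and calculation lie 1.1 kcal/mol apart, the estimate too high; on the mean the card errs by 2.6 kcal/mol, so this miss is the smaller. At the saddle point, N3-C7 spans 1.92 Å to 2.16 Å over the card's middle eight tenths, is estimated at 2.04 Å and calculated at 1.92 Å; N5-C1 spans 2.17 Å to 2.38 Å over the card's middle eight tenths, is estimated at 2.25 Å and calculated at 2.38 Å. Which of the two forming bonds is the longer, the estimate has right: N5-C1.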